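What correction separates the two barriers quoted for this step, `N=[CH2:3].C[NH:1][CH:6]=O>>[H]/N=[CH:3]/[NH:1]C.O=[CH2:6]`, and what margin do I keep on a further step like it?

The ring of four reacting atoms at the saddle point, C3, H3, C6 and N1, is where the bonds change. A carbon-hydrogen bond forms, a carbon-nitrogen bond forms, a carbon-hydrogen bond breaks and a carbon-nitrogen bond breaks: this step and the other members of its class, steps that start from two molecules, taken from a public data set and computed anew, share this pattern of bonds. The sorting looks at the changing bonds and at which of them share an atom, at nothing beyond in the molecules; the members hold up to 9 non-hydrogen atoms.

One molecule is methanimine, `[CH2:3]=N`: C3 bears two hydrogens, one of them H3, and a double bond to a nitrogen that carries one hydrogen. The other, `C[NH:1][CH:6]=O`, is a formamide with a methyl group on nitrogen: N1 bears that methyl group, one hydrogen and C6, and C6 bears one hydrogen and a double bond to oxygen. Both molecules are neutral as drawn, and neither holds a ring. At C3, C3-H3 breaks, and C6-H3 forms at C6. At N1, N1-C6 breaks, and N1-C3 forms. In the formamidine, `[H]/N=[CH:3]/[NH:1]C`, C3 now bears N1 in place of H3, and N1 bears C3 beside its methyl group and its hydrogen. In formaldehyde, `[CH2:6]=O`, C6 now bears the former H3 in place of N1, beside its own hydrogen and its oxygen.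

Both barriers count from the separated molecules, at B3LYP-D3(BJ)/def2-SVP, with geometries and harmonic frequencies of that level, as ideal gases at 298.15 K and 1 atm each; in this class two molecules meet at the saddle point. To reach a free energy of activation the electronic barrier is corrected for zero-point energy, for thermal enthalpy and, through minus the temperature times its change, for entropy. In electronic energy the barrier is 61.2 kcal/mol, in free energy 73.1 kcal/mol: this step's correction comes to +11.9 kcal/mol. Taken alone the entropy term amounts to +13.4 kcal/mol; joining two freely moving molecules into one unit at the saddle point trades translation and rotation for vibration. Over 60 counted steps of the class: a median correction of +11.3 kcal/mol, +8.1 kcal/mol to +12.3 kcal/mol for four in five; this step's correction lies inside that range. On a further step of the class add 11.3 kcal/mol to the electronic barrier and keep a margin of 3.2 kcal/mol: that held in at least four of five counted steps. Applied here the rule yields 72.5 kcal/mol, the calculation 73.1 kcal/mol; that leaves 0.6 kcal/mol, which is inside the margin.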